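Let us read the two reactions off the board before we ask anything of them. The first is `CO[C:9](=[CH2:3])[O:1][CH2:5]/[CH:4]=[CH:7]/c1ccccc1Cl>>CO[C:9]([CH2:3][C@H:7](c1ccccc1Cl)[CH:4]=[CH2:5])=[O:1]`, and the second is `CO[C:9](=[CH2:3])[O:1][CH2:5]/[CH:4]=[CH:7]/C1OCCO1>>CO[C:9]([CH2:3][C@@H:7](C1OCCO1)[CH:4]=[CH2:5])=[O:1]`. In both, C9 carries a methoxy group and O1, and C3 is the methylene end of its double bond. O1 is joined to C5, C5 to C4, and C4 to C7 by a second double bond. We change one thing, the group on C7: a 2-chlorophenyl group in the first reaction, a 1,3-dioxolan-2-yl group in the second. The first group is a benzene ring with chlorine on the atom next to the point of attachment; in the second, the attached carbon bears two ring oxygens. The change sits directly on an atom that gains a bond. C3-C7 forms and O1-C5 breaks; C9-O1 rises to a double bond, C3-C9 drops to a single bond, C5-C4 rises to a double bond and C4-C7 drops to a single bond.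

What should that change do? The forecaster reasoned that C7 would take on some cationic or radical-like character as the carbon-oxygen bond loosened. It argued that a group on C7 able to delocalize such character should lower the barrier. The forecaster expected the 2-chlorophenyl group to offer that delocalization through its ring. It expected the 1,3-dioxolan-2-yl group to withdraw electrons inductively and to offer no pi system. The forecaster concluded that the 2-chlorophenyl member would have the lower barrier, and it guessed a size for the gap.

Unless something else is named, an energy here is an electronic energy at ωB97M-V/def2-TZVP on geometries from B3LYP-D3(BJ)/def2-SVP in the gas phase and a barrier is counted from the reactant at its lowest located minimum. The members are compared by their boat transition states, and the chair ones are left out. On the order of the two members, the blind forecast that the 2-chlorophenyl member would have the lower barrier holds: the barrier in electronic energy above the reactant at its lowest located minimum at ωB97M-V/def2-TZVP//B3LYP-D3(BJ)/def2-SVP in the gas phase for the 2-chlorophenyl member, 24.5 kcal/mol, is lower than that for the 1,3-dioxolan-2-yl member, 26.5 kcal/mol. The blind forecast of 2.0 kcal/mol for the gap by which the 2-chlorophenyl member would lie below the other, both barriers taken in electronic energy above the reactant at its lowest located minimum at ωB97M-V/def2-TZVP//B3LYP-D3(BJ)/def2-SVP in the gas phase, came out exactly right, which counts as a hit. Read from one member to the other, the barrier in electronic energy above the reactant at its lowest located minimum at ωB97M-V/def2-TZVP//B3LYP-D3(BJ)/def2-SVP in the gas phase of the 2-chlorophenyl member lies 2.0 kcal/mol below that of the 1,3-dioxolan-2-yl member.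

Now we look at each transition state. The charges are IAO charges and the bond orders are of Wiberg's kind, in the IAO basis, at B3LYP-D3(BJ)/def2-SVP. We start at the changed atom, with the new bond at C7: the 2-chlorophenyl member has C3-C7 at 2.58 Å at the transition state of the 2-chlorophenyl member, and the 1,3-dioxolan-2-yl member has C3-C7 at 2.55 Å at the transition state of the 1,3-dioxolan-2-yl member. Next we ask about O1-C5 and the charges on the reacting atoms: the two members are about the same in the O1-C5 distance, the charge on C3, the charge on O1, the charge on C5 and the charge on C7, all at the transition state. How evenly do the two bonds change within each member? At the transition state of the 2-chlorophenyl member, C3-C7 is less advanced than O1-C5, and at the transition state of the 1,3-dioxolan-2-yl member, O1-C5 is further along than C3-C7. On the position along the path, the transition state is early in both members.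

The step ends at `C=C[C@H](CC(=O)OC)c1ccccc1Cl` in one member and `C=C[C@@H](CC(=O)OC)C1OCCO1` in the other. For that end of the path, the reaction energy in electronic energy between the reactant and the product, each at its lowest located minimum at ωB97M-V/def2-TZVP//B3LYP-D3(BJ)/def2-SVP in the gas phase for the 1,3-dioxolan-2-yl member, -37.7 kcal/mol, is lower than that for the 2-chlorophenyl member, -34.4 kcal/mol. We return to the two barriers once again: the barrier in electronic energy above the reactant at its lowest located minimum at B3LYP-D3(BJ)/def2-SVP in the gas phase for the 1,3-dioxolan-2-yl member, 19.8 kcal/mol, and that for the 2-chlorophenyl member, 19.0 kcal/mol, are about the same.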